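`C[C:7](N/[C:8](N)=[CH:5]/O)=[O:3]`

C7-C8, C5-O3, C8-C5 and C7-O3 are the bonds at stake in the reaction `C[C:7](N/[C:8](N)=[CH:5]/O)=[O:3]>>C[C@@:7]12N[C@:8]1(N)[C@@H:5](O)[O:3]2`. What changes in this step is this: a carbon-carbon bond forms, a carbon-oxygen bond forms, a carbon-carbon double bond becomes a single bond and a carbon-oxygen double bond becomes a single bond; the class of this step holds steps that start from one molecule, taken from a public data set and computed anew, that share one pattern of such changes with it. The sorting looks at the changing bonds and at which of them share an atom, at nothing beyond in the molecule; the members hold up to 9 non-hydrogen atoms. The reactant is an open chain built around one nitrogen atom. On one side of that nitrogen stands the amide carbon C7, which bears a methyl group and the doubly bonded oxygen O3. On the other side stands C8, which bears an amino group and is doubly bonded to C5, and C5 carries a hydroxyl group and one hydrogen, which makes C8 and C5 the two carbons of an enol unit. In the reactant, C7 and C8 are linked through the nitrogen alone, and O3 and C5 are unconnected. C7-C8 forms between the amide carbon and the amino-bearing carbon, and C5-O3 forms between the hydroxyl-bearing carbon and the carbonyl oxygen. C8-C5 drops to a single bond, and C7-O3 drops to a single bond. At the saddle point the reacting atoms form a ring of four atoms. The product is bicyclic: one ring runs through C7, C8, C5 and O3, and a second ring, of C7, C8 and the nitrogen, shares the new C7-C8 bond with it. O3 now bridges C7 and C5, and C7 and C8 each bear four non-hydrogen neighbours. The geometries come from B3LYP-D3(BJ)/def2-SVP; the barriers, electronic energies in the gas phase, count from the minimum at the reactant end of the path. At M06-2X/def2-TZVP this step's barrier is 78.0 kcal/mol, at ωB97M-V/def2-TZVP 76.0 kcal/mol: a move by -2.0 kcal/mol. Among the 118 steps of its class computed alike the median move is -1.8 kcal/mol; between -2.7 kcal/mol and -0.7 kcal/mol lie eight of ten: this step lies inside that span. What carries over to a next step computed alike is the barrier at M06-2X/def2-TZVP plus the class's median, with an allowance of 1.1 kcal/mol, as an estimate of the barrier at ωB97M-V/def2-TZVP: it held in eight of ten or more of these steps. With nothing added this step's barriers at M06-2X/def2-TZVP and at ωB97M-V/def2-TZVP lie 2.0 kcal/mol apart; the class's median added gives a sum of 76.2 kcal/mol, 0.2 kcal/mol away: within the allowance. This step is itself among the 118 steps counted.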